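`CC(=O)[C:9]#[N+:8][O-:6].O=[N+]([O-])/[CH:3]=[CH:1]/C(F)(F)F`

Notes to self on this one step, so I can rebuild it from the drawings later. Start with the groups. C9 carries an acetyl group and is triply bonded to N8, and N8 is bonded to O6, with a formal positive charge on N8 and a formal negative charge on O6. That is the nitrile oxide, `CC(=O)[C:9]#[N+:8][O-:6]`. In the partner, `O=[N+]([O-])/[CH:3]=[CH:1]/C(F)(F)F`, C3 and C1 are joined by a double bond. C3 carries the nitro group, C1 carries the trifluoromethyl group, each of these carbons has one hydrogen, and the two groups are drawn trans across C3-C1.

The step as drawn: `CC(=O)[C:9]#[N+:8][O-:6].O=[N+]([O-])/[CH:3]=[CH:1]/C(F)(F)F>>CC(=O)[C:9]1=[N:8][O:6][C@@H:1](C(F)(F)F)[C@@H:3]1[N+](=O)[O-]`.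

Which end goes to which carbon? Read it off the product. C9 is now bonded to C3, the carbon with the nitro group, and O6 is now bonded to C1, the carbon with the trifluoromethyl group. So C9-C3 forms and O6-C1 forms: two new bonds, both in this one step. C9-N8 drops to a double bond. C3-C1 drops to a single bond. N8-O6 is drawn as a single bond on both sides. Going round the drawn product gives C9, N8, O6, C1, C3 and back to C9, a ring of five atoms. The acetyl group stays on C9, and C1 and C3 are both stereocentres as drawn. In the product N8 and O6 carry no formal charge, and the nitro group keeps its own pair of formal charges. At the saddle point the reacting atoms form a ring of five atoms.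

No structure was relaxed in a solvent: each number there rests on single points at the gas-phase geometries and is set against the gas phase; energies are electronic, at B3LYP-D3(BJ)/def2-SVP, the barrier counted from the complex of the two partners; 0.5 kcal/mol or less counts as about the same. The calculation gives this cycloaddition a barrier of 13.7 kcal/mol in the gas phase. For acetonitrile, the conductor-like model lowers the barrier by 0.8 kcal/mol; SMD lowers it by 1.1 kcal/mol. For toluene, the conductor-like model lowers the barrier by 0.4 kcal/mol; SMD raises it by 0.2 kcal/mol: both count as about the same as in the gas phase. Acetonitrile and toluene leave the barrier about where the other does, 0.4 kcal/mol apart, both in the conductor-like model. On the drawn ring, the nitro group on C3 and the trifluoromethyl group on C1 stand on neighbouring atoms. Charges are IAO charges. The labelled atoms are C9, N8 and O6 of the nitrile oxide and the alkene carbons C3 and C1, and at them C9-C3 and O6-C1 form, C9-N8 drops to a double bond and C3-C1 drops to a single bond. At the transition state the labelled atoms bear 0.17 e less charge, signs aside, than at the reactant end of the path. In every 100 steps computed alike whose labelled atoms bear over 0.10 e less charge, signs aside, at the transition state, acetonitrile in the conductor-like model lowers the barrier in 31, raises it in 34 and leaves it about the same in 35: this step belongs to the 31 with the lower barrier; in SMD acetonitrile lowers this step's barrier.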